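How high is the barrier of the step `CS/[CH:9]=[CH:8]/[C:5](C)=[CH2:7].CC(=O)[C:2]#[CH:6]>>CS[C@@H:9]1[CH:8]=[C:5](C)[CH2:7][CH:6]=[C:2]1C(C)=O`, and how does that number depend on the kind of energy and on the point from which it is counted?

In the first reactant a methylthio group sits on C9, at one end of a chain of four carbons, C9, C8, C5 and C7. A methyl group sits on C5, and C7 is a methylene end. C9-C8 and C5-C7 are drawn as double bonds, joined by the single bond C8-C5. In the second reactant an acetyl group sits on C2 of the triple bond C2-C6, and C6 carries a hydrogen. As drawn, C7-C6 forms and C9-C2 forms, which closes a ring of six atoms. In the drawn product C8-C9 is a single bond, C7-C5 is a single bond, C5-C8 is a double bond, and C6-C2 is a double bond.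

As drawn, from left to right, this step is a Diels-Alder reaction with an alkyne as the dienophile. Turning an acyl group about its bond to the alkyne carbon can give more than one saddle point, and only one of them is given here, so its barrier is not shown to be the lowest; in a check of twelve reactions of ester and ketone alkynes (b3lyp-d3bj with def2-svp, three starts each, one group turned) two or three were found, the next about as high as the lowest on ten.

From the structures one would expect the sulfur group on C9 and the methyl group on C5 to lower the barrier relative to an unsubstituted diene. The forecaster reasoned that a single ketone would make the alkyne a moderate partner. It thought the sulfur group a fairly good donor. It reasoned that the diene would need to reach its s-cis form. For the reaction energy, the forecaster reasoned that pi bonds of both partners would be traded for two new sigma bonds. It expected one ring alkene to stay conjugated with the ketone. It judged the lost conjugation with sulfur a minor cost. The forecaster concluded that the step should be exothermic.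

For all that comes now, energies are given in electronic energy at ωB97M-V/def2-TZVP//B3LYP-D3(BJ)/def2-SVP in the gas phase and a barrier is counted from the separated molecules, unless something else is named. The calculation finds a barrier that comes to 14.8 kcal/mol in electronic energy above the separated molecules at ωB97M-V/def2-TZVP//B3LYP-D3(BJ)/def2-SVP in the gas phase. The blind forecast of 17.0 kcal/mol for the barrier in electronic energy above the separated molecules at ωB97M-V/def2-TZVP//B3LYP-D3(BJ)/def2-SVP in the gas phase came out 2.2 kcal/mol too high.

The answer now goes through the kinds of energy. Zero-point energy enters next, with a barrier that comes to 15.9 kcal/mol in electronic energy with zero-point energy above the separated molecules at ωB97M-V/def2-TZVP//B3LYP-D3(BJ)/def2-SVP in the gas phase. Enthalpy brings a barrier that comes to 15.4 kcal/mol in enthalpy above the separated molecules at ωB97M-V/def2-TZVP//B3LYP-D3(BJ)/def2-SVP in the gas phase. Free energy in the harmonic treatment brings a barrier that comes to 28.9 kcal/mol in free energy (harmonic, 1 atm) above the separated molecules at ωB97M-V/def2-TZVP//B3LYP-D3(BJ)/def2-SVP in the gas phase.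

The treatment of low modes after Grimme places the entropy of each vibration between that of a harmonic oscillator and that of a free rotor, the closer to the rotor the softer the vibration, while zero-point energy and enthalpy stay harmonic. With that treatment the step has a barrier that comes to 29.6 kcal/mol in free energy (low modes after Grimme, 1 atm) above the separated molecules at ωB97M-V/def2-TZVP//B3LYP-D3(BJ)/def2-SVP in the gas phase. The standard state is the remaining choice, and the harmonic treatment then shows a barrier that comes to 27.0 kcal/mol in free energy (harmonic, 1 M) above the separated molecules at ωB97M-V/def2-TZVP//B3LYP-D3(BJ)/def2-SVP in the gas phase. Low modes after Grimme at that standard state give a barrier that comes to 27.7 kcal/mol in free energy (low modes after Grimme, 1 M) above the separated molecules at ωB97M-V/def2-TZVP//B3LYP-D3(BJ)/def2-SVP in the gas phase.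

All of these count from the separated molecules. The other starting point is the complex of the two partners, the minimum at the reactant end of the path. Counted from there, the same saddle point has a barrier that comes to 20.1 kcal/mol in electronic energy above the complex of the two partners at ωB97M-V/def2-TZVP//B3LYP-D3(BJ)/def2-SVP in the gas phase. The free energy with low modes after Grimme shows a barrier that comes to 21.4 kcal/mol in free energy (low modes after Grimme, 1 atm) above the complex of the two partners at ωB97M-V/def2-TZVP//B3LYP-D3(BJ)/def2-SVP in the gas phase.

The gap between the two zeros has a value of its own where the geometries were optimised. Counted from the complex of the two partners the barrier in electronic energy at B3LYP-D3(BJ)/def2-SVP in the gas phase is 8.2 kcal/mol higher than counted from the separated molecules. One caution: in a basis of this size each partner borrows the other's basis functions once the two are close, which lowers the complex and the transition state by a few kcal/mol against the separated molecules (basis-set superposition).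

The question of where the step leads remains. The step has a reaction energy of -68.6 kcal/mol in electronic energy between the separate, relaxed molecules of the two sides at ωB97M-V/def2-TZVP//B3LYP-D3(BJ)/def2-SVP in the gas phase. The blind forecast of -46.0 kcal/mol for the reaction energy in electronic energy between the separate, relaxed molecules of the two sides at ωB97M-V/def2-TZVP//B3LYP-D3(BJ)/def2-SVP in the gas phase came out 22.6 kcal/mol too high. The path has a reaction energy of -63.3 kcal/mol in electronic energy between the minima at the two ends of the path at ωB97M-V/def2-TZVP//B3LYP-D3(BJ)/def2-SVP in the gas phase. The path also has a reaction energy of -64.3 kcal/mol in electronic energy between the minima at the two ends of the path at B3LYP-D3(BJ)/def2-SVP in the gas phase.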